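`COC(=O)C[C:5](CC(=O)OC)=[O+:9][O-:3].C[OH:6]`

C5-O6, O3-H6 and O6-H6 are the three bonds you have to deal with, and you find them in this reaction: `COC(=O)C[C:5](CC(=O)OC)=[O+:9][O-:3].C[OH:6]>>COC(=O)C[C:5](CC(=O)OC)([O:9][OH:3])[O:6]C`. The step drawn here, read from left to right, is an addition of the O-H bond of a single water or alcohol molecule across a carbonyl oxide, computed in the gas phase. What do you have on the left? One molecule is `COC(=O)C[C:5](CC(=O)OC)=[O+:9][O-:3]`, and its reacting end is the chain of three atoms C5, O9 and O3. C5 is double-bonded to O9, O9 carries a formal positive charge, and the terminal O3 carries a formal negative charge. This molecule has two identical arms, each a methyl ester group tied to C5 through a methylene group. The other molecule is `C[OH:6]`, methanol, whose oxygen O6 bears H6 and a methyl group. And on the right? You find one molecule, `COC(=O)C[C:5](CC(=O)OC)([O:9][OH:3])[O:6]C`. Which bonds are new there? C5-O6 forms, and this joins the methanol oxygen to the carbon of the carbonyl oxide. O3-H6 forms as well, and H6 now stands on the terminal oxygen. Which bond is gone? O6-H6 breaks, and with that H6 has left O6. Two bonds form and one breaks. C5-O9 drops to a single bond. Where are the formal charges on the right? The product has none: O9 and O3 are both neutral. O6 is now the oxygen of a methoxy group on C5, and O9 and O3 make up a hydroperoxide group on the same carbon.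

Geometries, harmonic frequencies and energies are all computed at B3LYP-D3(BJ)/def2-SVP in the gas phase; a reaction energy here is the product side's energy less the reactant side's, taken between the separate, relaxed molecules of the two sides; in this class two molecules become one. A correction of +4.3 kcal/mol leads from this step's reaction energy of -49.5 kcal/mol in electronic energy to -45.2 kcal/mol with zero-point energy. Every vibration keeps some energy even at absolute zero, its zero-point energy; where two molecules join, part of their translation and rotation turns into new vibrations, which add to the product side's zero-point energy. Class aside, over 22,029 computed steps in which two molecules become one, none larger than 28 non-hydrogen atoms, the corrections have their median at +4.5 kcal/mol; +3.4 kcal/mol to +5.6 kcal/mol holds four in five; a step of an unknown class can go by this: add 4.5 kcal/mol to its electronic reaction energy, give or take 1.1 kcal/mol. That count is mostly of cycloadditions, though, and a whole class of any kind can lie outside its margin. +3.7 kcal/mol is the median correction of 95 counted steps of this one class; four in five of them lie from +2.9 kcal/mol to +4.9 kcal/mol; the step told here stands inside that range. The class's rule gives a further step's reaction energy with zero-point energy as its electronic reaction energy plus 3.7 kcal/mol, give or take 1.2 kcal/mol, that range's farthest reach from its median; it is the correction's spread that the margin measures: how accurate the reaction energy is at this level is another matter. For this step the count of molecules alone leads to -45.0 kcal/mol, the calculation to -45.2 kcal/mol: a gap of 0.2 kcal/mol, inside the count's margin of 1.1 kcal/mol. By the class's rule the estimate is -49.5 kcal/mol plus 3.7 kcal/mol, or -45.8 kcal/mol: a gap of 0.6 kcal/mol to the computed -45.2 kcal/mol, inside that rule's margin of 1.2 kcal/mol; of the two the rule by the count of molecules lands nearer.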